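Methyl member: `C[C:1]([CH:7]=[CH2:8])=[CH2:3].O=[N+]([O-])[CH:6]=[CH2:4]>>C[C:1]1=[CH:7][CH2:8][CH2:4][C@@H:6]([N+](=O)[O-])[CH2:3]1`

Methoxy member: `CO[C:1]([CH:7]=[CH2:8])=[CH2:3].O=[N+]([O-])[CH:6]=[CH2:4]>>CO[C:1]1=[CH:7][CH2:8][CH2:4][C@H:6]([N+](=O)[O-])[CH2:3]1`

As drawn, from left to right, either reaction is a Diels-Alder reaction.

Same in both: the partner is nitroethene, a two-carbon alkene with its nitro group on C6 and a bare methylene end at C4. The other molecule is a diene in both members, a four-carbon chain running C3, C1, C7, C8, drawn with double bonds at C1-C3 and C8-C7. The bond changes are shared too. C8-C4 forms and C3-C6 forms, and these two new bonds close the ring. No bond breaks outright. C1-C3 drops to a single bond, C8-C7 drops to a single bond, C4-C6 drops to a single bond, and C7-C1 rises to a double bond. What differs is the one group on C1: a methyl group in the methyl member, and a methoxy group, attached through its oxygen, in the methoxy member. C1 is an inner carbon of the diene and takes part in neither new bond, but it is bonded directly to C3, which forms C3-C6. So the group sits next to an atom that gains a new bond. Each product is a six-membered carbon ring: C1, C7, C8, C4, C6, C3 in ring order, with the ring double bond at C7-C1, the nitro group on C6, and the varied group on C1.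

Both members' barriers are counted from the separated molecules; the energies at both levels rest on the geometries optimised at B3LYP-D3(BJ)/def2-SVP; the kind of energy and the medium stay the same throughout: electronic energy, in the gas phase; a gap is called only where it is larger than 1.0 kcal/mol.

The methyl member's barrier stands at 7.2 kcal/mol and the methoxy member's at 8.0 kcal/mol at B3LYP-D3(BJ)/def2-SVP, a gap of 0.8 kcal/mol: too close to call.

At B3LYP-D3(BJ)/def2-TZVP the barrier is 11.9 kcal/mol for the methyl member and 13.1 kcal/mol for the methoxy member: the methyl member has the lower one, by 1.2 kcal/mol.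

Set against B3LYP-D3(BJ)/def2-SVP, B3LYP-D3(BJ)/def2-TZVP moves the methyl member's barrier by +4.7 kcal/mol and the methoxy member's by +5.1 kcal/mol; taken as the methoxy member's barrier less the methyl member's, the gap is +0.8 kcal/mol at B3LYP-D3(BJ)/def2-SVP and +1.2 kcal/mol at B3LYP-D3(BJ)/def2-TZVP, a move of 0.4 kcal/mol.

Over 3,505 counted pairs, made of 3,749 reactions of this class, the sizes of the moves have these medians: 4.1 kcal/mol for a barrier, 0.3 kcal/mol for a gap; for eight of ten gaps the move is 0.7 kcal/mol or less; the order that is called at B3LYP-D3(BJ)/def2-SVP, in 2,051 pairs, stands at B3LYP-D3(BJ)/def2-TZVP in 1,809, is turned round in 2 and is too close to call in 240; this pair is among those counted.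

Where a further pair of the class comes in, the gap at B3LYP-D3(BJ)/def2-TZVP is usually found within 0.7 kcal/mol of the gap at B3LYP-D3(BJ)/def2-SVP; a single barrier is another matter: its median move, 4.1 kcal/mol, is at least twice the gap's, 0.3 kcal/mol; how true either level is lies outside these numbers.

With 0.4 kcal/mol, the move of this pair's gap lies within the 0.7 kcal/mol that eight of ten keep; at B3LYP-D3(BJ)/def2-SVP the two are too close to call; at B3LYP-D3(BJ)/def2-TZVP the methyl member has the lower barrier.

How often such an estimate holds was counted on some computed cases of the class; for further cases it may hold less often.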